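How high is the barrier for `O=CC[N:4]1CCCC1.C[CH:1](C)[Br:2]>>C[CH:1](C)[N+:4]1(CC=O)CCCC1.[Br-:2]`, and where along the path does its transition state stand?

The forecaster reasoned at first sight that the tertiary nitrogen N4 would attack the secondary carbon C1 and push out the bromide. As drawn, from left to right, this step is a Menshutkin reaction (an amine with an alkyl halide). Let us put names to the two molecules: partner A is `O=CC[N:4]1CCCC1`, which bears N4, and partner B is `C[CH:1](C)[Br:2]`, which bears C1 and Br2.

Read the drawings slowly. Partner A has a five-membered ring with one nitrogen in it, and a side chain ending in an aldehyde group is attached to that nitrogen. Partner B has a bromine on a carbon that also bears two methyl groups and one hydrogen. In the drawn reaction N4-C1 forms and C1-Br2 breaks, which leaves a positively charged nitrogen and a bromide ion.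

Turn now to the barrier. The forecaster reasoned that the carbonyl group of the side chain would pull electron density from N4. That pull should make the nitrogen somewhat less nucleophilic. The forecaster expected the two methyl groups to stand in the way of the approaching nitrogen. It reasoned that a polar medium would stabilise the polar transition state and that this would hold the barrier down. The forecaster concluded that these three effects would fix its figure for the barrier.

The geometry needs a word too. The forecaster pictured a carbon-bromine bond stretched past its normal length and a nitrogen-carbon bond that would still be long. The forecaster assumed a definite length for each of these two bonds. It judged that the transition state would be central.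

Now let us open the calculation. The saddle point has a single imaginary frequency of 285i cm-1, and of the stretching of the two forming and breaking bonds in the imaginary mode, N4-C1 makes up 57%. The three reacting atoms N4, C1 and Br2 form an angle N4-C1-Br2 of 150° at the transition state.

On the forming side the calculation has an N4-C1 distance of 1.56 Å at the product end of the path and an N4-C1 distance of 2.48 Å at the transition state. The forecast of 2.15 Å for N4-C1 is 0.33 Å shorter than the calculated value.

Now the leaving side. Partner B begins with a C1-Br2 distance of 2.03 Å at the reactant end of the path, and next comes a C1-Br2 distance of 2.63 Å at the transition state. The forecast of 2.45 Å for C1-Br2 is 0.18 Å shorter than the calculated value.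

How far have the bonds come? Charges are IAO charges and bond orders are Wiberg bond orders in the IAO basis, at B3LYP-D3(BJ)/ma-def2-SVP (with p functions on hydrogen). The saddle point carries a bond order of 0.22 for N4-C1 at the transition state and a bond order of 0.39 for C1-Br2. N4-C1 has covered 23% of the way to its product bond order, and C1-Br2 has covered 58% of the way to its product bond order. The two forming and breaking bonds have made 40% of their change in bond order on average. The path also has a synchronicity of 0.57 at the transition state. The blind forecast that the transition state would be central holds: the transition state is central. As for the sequence, along the path N4-C1 lags behind C1-Br2, and the path has a single stage.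

Where does the charge go? N4 has -0.25 e on N4 at the reactant end of the path, then -0.20 e on N4 at the transition state. C1 has -0.07 e on C1 at the reactant end of the path, then 0.11 e on C1 at the transition state. Br2 has -0.20 e on Br2 at the reactant end of the path, then -0.69 e on Br2 at the transition state. Partner A has given up 0.20 e of charge at the transition state, and partner B has taken up 0.20 e of charge at the transition state.

That leaves the energy, and here we need the ground rules: the level is ωB97M-V/def2-TZVP//B3LYP-D3(BJ)/ma-def2-SVP (with p functions on hydrogen) in a conductor-like polarizable continuum model of acetonitrile, the energies are given in electronic energy with zero-point energy and a barrier is counted from the separated molecules, unless something else is named; the geometries were optimised in that medium too. Start with what it costs to bring the two partners into their saddle-point shapes. The electronic distortion energy of partner B at B3LYP-D3(BJ)/ma-def2-SVP (with p functions on hydrogen) in a conductor-like polarizable continuum model of acetonitrile, 18.0 kcal/mol, is larger than that of partner A, 1.9 kcal/mol. The 1.9 kcal/mol of electronic energy to distort partner A, the 18.0 kcal/mol of electronic energy to distort partner B and the electronic interaction energy of -12.2 kcal/mol between them add up to the barrier of 7.7 kcal/mol in electronic energy above the separated molecules at B3LYP-D3(BJ)/ma-def2-SVP (with p functions on hydrogen) in a conductor-like polarizable continuum model of acetonitrile. Between the two ends of the reaction lies a reaction energy of -13.8 kcal/mol in electronic energy with zero-point energy between the separate, relaxed molecules of the two sides at ωB97M-V/def2-TZVP//B3LYP-D3(BJ)/ma-def2-SVP (with p functions on hydrogen) in a conductor-like polarizable continuum model of acetonitrile. The step you asked about has a barrier that comes to 15.2 kcal/mol in electronic energy with zero-point energy above the separated molecules at ωB97M-V/def2-TZVP//B3LYP-D3(BJ)/ma-def2-SVP (with p functions on hydrogen) in a conductor-like polarizable continuum model of acetonitrile. The blind forecast of 22.0 kcal/mol for the barrier in electronic energy with zero-point energy above the separated molecules at ωB97M-V/def2-TZVP//B3LYP-D3(BJ)/ma-def2-SVP (with p functions on hydrogen) in a conductor-like polarizable continuum model of acetonitrile lies 6.8 kcal/mol over the calculated value.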